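Let us put the step on the board: `c1c2OCCCOc2ccc1-c1c(n[nH]c1C)-c1cc(CC)c(OCC(=O)O)[c:7]c1OC[CH:1]=[CH2:2]>>c1(c([nH]nc1-c1cc(c(OCC(=O)O)[c:7]2[CH2:2][CH:1]COc12)CC)C)-c1ccc2c(OCCCO2)c1`. C7 is the ring carbon with the open valence, and it bears no hydrogen. It has two ring neighbours, and each of them carries an ether oxygen. On one side, that oxygen belongs to the chain ending in the carboxylic acid. On the other side, it belongs to the allyl group, and we can walk along that chain: oxygen, a methylene, then C1, which is double-bonded to the terminal methylene C2. The pyrazole ring and the ethyl group sit on other ring carbons, neither of them next to C7.

Read left to right, the step is a six-membered ring closure by an aryl radical on an allyl group.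

What has to change? C2-C7 forms, and C2-C1 becomes a single bond. Nothing breaks as drawn. In the product, the open valence sits on C1, a member of the new ring, and C7 carries C2 as its new substituent.

How long is the forming bond at the saddle point, and how much has the double bond stretched there? The computation shows a C2-C7 separation of 2.25 Å at the saddle point, beside C2-C1 measuring 1.35 Å in the transition structure. For comparison, the reactant carries C2-C1 of length 1.32 Å in the path's first minimum. The product carries C2-C7 measuring 1.51 Å at the product end of the path, beside a C2-C1 distance of 1.48 Å at the product end.

Now we turn to the energies: the zero is the reactant-side minimum, in gas-phase free energy (298 K and 1 atm, low modes after Grimme). Behind energies and structures stands a neural network potential named OrbMol v2.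

How high is the climb? The calculation gives a barrier of 9.8 kcal/mol. And where does the step finish? The computed step has a reaction energy of -32.0 kcal/mol between the path's two minima. The path was followed from one initial conformer. The potential was fitted to ωB97M-V with def2-TZVPD.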